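The structure is `[CH2:1]1[NH:4][CH2:5][C@H:3]([CH2:6][CH2:7]1)[N:8](C(=O)c1c(nc(nc1)C(C)(C)C)NCc1ccco1)CC(C)C`. Start at the isobutyl group, whose methylene carbon is bonded to the amide nitrogen N8. N8 also carries the amide carbonyl, and that carbonyl joins a pyrimidine ring. The pyrimidine bears a tert-butyl group on the carbon between its ring nitrogens, and beside the carbonyl-bearing carbon an amino group leads through a methylene to a furan ring. The remaining bond of N8 goes to C3, the stereocentre of the saturated ring. The source of both energies and geometries is a neural network potential, OrbMol v2. From C3 the ring runs through C5, N4, C1, C7 and C6, and C6 is bonded back to C3. The whole amide hangs on C3, N4 holds H4, and C5, C1, C7 and C6 are bare methylene groups. The step is a piperidine ring passing out of its chair. The pyrimidine, the furan and the isobutyl group ride along on N8 while these ring atoms move. The drawing leaves several matters open. Which way do N8 and H4 point at the start? In the chair, N8 on C3 is equatorial and H4 on N4 is axial. Into which form does the ring fold? A chair lies at the start and a twist-boat at the end. Does the shape at N4 change on the way? In the chair the sum of the three bond angles at N4 is about 330°, at the saddle point 332°, in the twist-boat about 335°. How deep is the folding at each point? The total pucker of the ring is 0.55 Å in the chair, 0.56 Å in the transition state and 0.73 Å in the twist-boat. The potential was fitted to ωB97M-V/def2-TZVPD. What does the passage cost? Barriers start from the starting minimum, as gas-phase electronic energy. The chair pays a 10.3 kcal/mol barrier to reach the saddle point. The path was followed from one starting conformer. The end lies 5.0 kcal/mol above the start, and from there the ring meets a return barrier of 5.3 kcal/mol. This is the first leg of a ring inversion; the way on to the other chair was not computed.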